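Student: When boron and chlorine add across this alkyne, does one new bond run ahead of the other at the transition state?

Tutor: Start from the drawing, `Brc1ccc([C:5]#[CH:1])cc1.C[B:3](Cl)[Cl:9]>>C[B:3](Cl)/[CH:1]=[C:5](/c1ccc(Br)cc1)[Cl:9]`. As drawn, from left to right, this step is a haloboration of an alkyne, boron and the halogen adding to one side over four centres. Partner A is `[CH:1]#[C:5]c1ccc(Br)cc1`, which bears C1 and C5, and partner B is `C[B:3](Cl)[Cl:9]`, which bears B3 and Cl9.

Now read the atoms. C1 is the end carbon of the triple bond and still carries its hydrogen. C5 is the inner carbon and carries the ring that bears the bromine. B3 carries a methyl group and two chlorines, and Cl9 is one of those chlorines. Two bonds form, C1-B3 and C5-Cl9, and one breaks, B3-Cl9. So Cl9 moves from boron to C5, and boron takes C1 as a new neighbour. That leaves three things open. How long are these three bonds at the saddle point? Which way do electrons run between the two partners? And what does the climb cost?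

Take the geometry at the saddle point. The optimised structure has C1-B3 at 1.64 Å and C5-Cl9 at 2.44 Å and B3-Cl9 at 2.02 Å at the transition state. For scale, the product end of the path has a C1-B3 distance of 1.55 Å at the product end of the path and a C5-Cl9 distance of 1.76 Å. The reactant end, for its part, has a B3-Cl9 distance of 1.76 Å at the reactant end of the path.

Your question calls for a common measure across the three bonds. The charges are IAO charges and the bond orders are of Wiberg's kind, in the IAO basis, at B3LYP-D3(BJ)/def2-SVP. On the boron side, C1-B3 has made 73% of its change in bond order at the transition state. On the carbon that takes the chlorine, C5-Cl9 has made 27% of its change in bond order, and at the contact that chlorine leaves, B3-Cl9 has made 42% of its change in bond order. Of your two new bonds, the bond order of C1-B3 at the transition state, 0.79, is larger than that of C5-Cl9, 0.27, and at the transition state, C5-Cl9 is less advanced than C1-B3. The alkyne carbons themselves show a C1-C5 bond order of 2.06 at the transition state. As for the place of the saddle point on the path, the transition state is central, with a synchronicity of 0.73 at the transition state.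

Now the electrons. Partner A has given up 0.36 e of charge at the transition state, and partner B has taken up 0.36 e of charge at the transition state. Among the frontier orbitals, the gap from the HOMO of partner A to the LUMO of partner B at B3LYP-D3(BJ)/def2-SVP, 5.4 eV, is smaller than the gap from the HOMO of partner B to the LUMO of partner A at B3LYP-D3(BJ)/def2-SVP, 7.0 eV.

Now for the height of the climb. Unless something else is named, an energy here is an electronic energy at ωB97M-V/def2-TZVP on geometries from B3LYP-D3(BJ)/def2-SVP in the gas phase and a barrier is counted from the complex of the two partners. For this step the calculation gives an 18.3 kcal/mol barrier in electronic energy above the complex of the two partners at ωB97M-V/def2-TZVP//B3LYP-D3(BJ)/def2-SVP in the gas phase. What does it cost to bend each partner into shape? The electronic distortion energy of partner B at B3LYP-D3(BJ)/def2-SVP in the gas phase, 33.5 kcal/mol, is larger than that of partner A, 21.1 kcal/mol. The 21.1 kcal/mol of electronic energy to distort partner A, the 33.5 kcal/mol of electronic energy to distort partner B and the electronic interaction energy of -45.3 kcal/mol between them add up to the barrier of 9.3 kcal/mol in electronic energy above the separated molecules at B3LYP-D3(BJ)/def2-SVP in the gas phase.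

Where does the step end? The path closes with a -11.3 kcal/mol reaction energy in electronic energy between the minima at the two ends of the path at ωB97M-V/def2-TZVP//B3LYP-D3(BJ)/def2-SVP in the gas phase.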